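On seeing `COC/[CH:1]=[CH:2]/[CH2:4][O:5][C:7]#[N:9]` next to `[CH2:4]=[CH:2][C@@H:1](COC)[N:9]=[C:7]=[O:5]`, the forecaster thought of a cyclic shift that would run in a single pass, with no intermediate expected on the way. The drawn structures set the job out. The chain of reacting atoms runs N9, C7, O5, C4, C2, C1. N9-C1 forms and O5-C4 breaks. The double bond moves along the allyl part of the chain, C7-N9 drops from a triple to a double bond, O5-C7 rises from a single to a double bond, and the cyanate group ends up as an isocyanate group bound through nitrogen. C1 carries the methoxymethyl group and becomes a stereocentre in the product.

The forecaster reasoned that the isocyanate group should be much more stable than the cyanate group. From this driving force it expected a transition state displaced toward the reactant side. The breaking bond should then be stretched only a little, and the forming bond should still be long. The forecaster argued that nitrogen would be a poorer nucleophile toward the alkene end than oxygen would be at holding on to its carbon. For the barrier, the forecaster assumed a low intrinsic cost for this kind of shift. It thought that the methoxymethyl group on C1 would push the barrier up slightly, by pulling electrons inductively and by getting in the way of the incoming nitrogen.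

Now to the optimised saddle point, where the reacting atoms form a ring of six atoms. It is a true saddle point with a single imaginary frequency of 270i cm-1. The forming contact comes out as an N9-C1 distance of 2.48 Å at the transition state, to be set against an N9-C1 distance of 1.45 Å at the product end of the path. On this contact, the blind forecast of 2.30 Å for N9-C1 at the transition state came out 0.18 Å too short. The bond that has to go starts from an O5-C4 distance of 1.48 Å at the reactant end of the path, and the saddle point shows an O5-C4 distance of 2.04 Å at the transition state. The forecast of 1.95 Å for O5-C4 came out 0.09 Å too short, which counts as a hit.

Lengths are one way to see how far things have gone; bond orders are another. A word on terms: by bond order is meant the Wiberg bond order in the IAO basis, by charge the IAO charge, at B3LYP-D3(BJ)/def2-SVP. On that count N9-C1 stands at 17% of its change in bond order at the transition state, and O5-C4 stands at 61% of its change in bond order. In the calculation, the two forming and breaking bonds have made 39% of their change in bond order on average. As to where the saddle point lies on the way from cyanate to isocyanate, the blind forecast that the transition state would be early holds: the saddle point is early.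

That leaves the height of the climb. For the energy, what follows is electronic energy at ωB97M-V/def2-TZVP on geometries from B3LYP-D3(BJ)/def2-SVP in the gas phase wherever nothing else is named, with each barrier counted from the reactant at its lowest located minimum. The rearrangement has an 18.9 kcal/mol barrier in electronic energy above the reactant at its lowest located minimum at ωB97M-V/def2-TZVP//B3LYP-D3(BJ)/def2-SVP in the gas phase. Regarding that height, the blind forecast of 23.0 kcal/mol for the barrier in electronic energy above the reactant at its lowest located minimum at ωB97M-V/def2-TZVP//B3LYP-D3(BJ)/def2-SVP in the gas phase came out 4.1 kcal/mol too high.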